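`COC[C:2](=[CH2:9])[CH2:7][B-:3](F)(F)[N+:6](C)=[CH2:1]`

A: C9-C1 has to form and C7-B3 has to break in `COC[C:2](=[CH2:9])[CH2:7][B-:3](F)(F)[N+:6](C)=[CH2:1]>>COC[C:2]([CH2:9][CH2:1][N:6](C)[B:3](F)F)=[CH2:7]`.

A: As drawn, from left to right, this step is a transfer of the allyl group from boron to the imine carbon within the adduct of an allylborane with an imine, over a ring of six, giving an aminoborane.

B: What does the drawing show at those atoms?

A: C9 is a methylene end, double-bonded to C2 in the reactant. C1 is the methylene end on N6. C7 is the methylene carbon bound to boron, and the methoxymethyl group stays on C2. C2-C7 gains double-bond character, C9-C2 drops to a single bond, and N6-C1 drops to a single bond as well. Boron and nitrogen carry formal charges in the reactant and none in the product. At the transition state the reacting atoms form a ring of six, a chair.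

B: How high does that saddle point lie? Which number deserves the name barrier, in which kind of energy, and from which starting point?

A: We start here: the setting, unless another is named: electronic energy, ωB97M-V/def2-TZVP//B3LYP-D3(BJ)/def2-SVP, the gas phase, with a barrier measured from the reactant at its lowest located minimum. The step has a 7.3 kcal/mol barrier above the reactant at its lowest located minimum, in electronic energy at ωB97M-V/def2-TZVP//B3LYP-D3(BJ)/def2-SVP in the gas phase.

B: Zero-point energy comes in how?

A: With it, the step shows a 7.4 kcal/mol barrier above the reactant at its lowest located minimum, in electronic energy with zero-point energy at ωB97M-V/def2-TZVP//B3LYP-D3(BJ)/def2-SVP in the gas phase.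

B: And enthalpy?

A: The enthalpy of activation is the enthalpy of the saddle point minus that of the reactant, which adds zero-point and thermal terms to the electronic energy. For this step the calculation finds a 6.7 kcal/mol barrier above the reactant at its lowest located minimum, in enthalpy at ωB97M-V/def2-TZVP//B3LYP-D3(BJ)/def2-SVP in the gas phase.

B: Free energy?

A: The step carries an 8.3 kcal/mol barrier above the reactant at its lowest located minimum, in free energy (harmonic, 1 atm) at ωB97M-V/def2-TZVP//B3LYP-D3(BJ)/def2-SVP in the gas phase.

B: What of the low modes?

A: Treated apart, they leave the step with an 8.2 kcal/mol barrier above the reactant at its lowest located minimum, in free energy (low modes after Grimme, 1 atm) at ωB97M-V/def2-TZVP//B3LYP-D3(BJ)/def2-SVP in the gas phase.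

B: How does that look on the geometry level alone, beside the bare electronic value?

A: At B3LYP-D3(BJ)/def2-SVP in the gas phase, free energy (low modes after Grimme, 1 atm) in place of electronic energy moves the barrier, counted from the reactant at its lowest located minimum, by 0.9 kcal/mol: the two values count as about the same.

B: And the standard state?

A: Passing to the other one, the step has an 8.3 kcal/mol barrier above the reactant at its lowest located minimum, in free energy (harmonic, 1 M) at ωB97M-V/def2-TZVP//B3LYP-D3(BJ)/def2-SVP in the gas phase. With the low modes treated apart, it has an 8.2 kcal/mol barrier above the reactant at its lowest located minimum, in free energy (low modes after Grimme, 1 M) at ωB97M-V/def2-TZVP//B3LYP-D3(BJ)/def2-SVP in the gas phase.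

B: Where does the count start in all of these?

A: At the reactant at its lowest located minimum. The minimum at the reactant end of the path is a starting point of its own. Counted from there, the step has a 6.2 kcal/mol barrier above the minimum at the reactant end of the path, in electronic energy at ωB97M-V/def2-TZVP//B3LYP-D3(BJ)/def2-SVP in the gas phase.

B: Where does the step lead?

A: The step shows a reaction energy of -24.6 kcal/mol between the minima at the two ends of the path, in electronic energy at ωB97M-V/def2-TZVP//B3LYP-D3(BJ)/def2-SVP in the gas phase. The calculation finds a reaction energy of -23.3 kcal/mol between the minima at the two ends of the path, in electronic energy at B3LYP-D3(BJ)/def2-SVP in the gas phase.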